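`C[N+:3](C)([O-:5])[CH2:9][C:6]#[C:2]c1ccc(Cl)cc1`

Which bonds form and which break in this step, and what stands at the reacting atoms? On the reactant side, N3 carries a formal positive charge and bears two methyl groups, O5 with a formal negative charge, and the methylene carbon C9. C9 is joined to C6, C6 is joined to C2 by a triple bond, and C2 carries a para-chlorophenyl group. The reaction as drawn is `C[N+:3](C)([O-:5])[CH2:9][C:6]#[C:2]c1ccc(Cl)cc1>>C[N:3](C)[O:5][C:2](c1ccc(Cl)cc1)=[C:6]=[CH2:9]`. The step drawn here, read from left to right, is a [2,3] shift of propargylamine N-oxides to O-allenyl hydroxylamines.

The reactant is a propargylamine N-oxide, neutral overall, with its two formal charges on the neighbouring atoms N3 and O5. The product is an O-allenyl hydroxylamine with no formal charges as drawn: O5 stands between N3 and C2, and the three carbons C2, C6 and C9 make up the allene. C2-O5 forms at the end of the triple bond that bears the aryl group. C9-N3 breaks, and C9 becomes a terminal methylene group with two hydrogens. C6-C9 rises to a double bond. C2-C6, drawn triple in the reactant, is drawn double in the product. On the product side, C2 bears O5 and the para-chlorophenyl group, C6 bears no substituent, and N3 is a neutral nitrogen bonded to two methyl groups and O5.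

All energies are electronic energies in the gas phase; reaction energies are differences between the reactant and the product, each at its lowest located minimum; the geometries come from B3LYP-D3(BJ)/def2-SVP and stay the same at both levels. From B3LYP-D3(BJ)/def2-SVP to B3LYP-D3(BJ)/def2-TZVP this step's reaction energy goes from -19.4 kcal/mol to -13.3 kcal/mol; the shift is +6.1 kcal/mol. Within the class, over 36 counted steps, the same change of level shifts the reaction energy by +4.8 kcal/mol in the median, by +4.1 kcal/mol to +6.2 kcal/mol in eight of ten; this step is among those counted and lies inside that span. As to a further step of the class, the class's rule gives that step's reaction energy at B3LYP-D3(BJ)/def2-TZVP as the one at B3LYP-D3(BJ)/def2-SVP plus 4.8 kcal/mol; 1.4 kcal/mol is the margin (how far that span reaches from its median); the margin is on the shift between the two levels alone, not on how accurate either level is. Worked on this step, -19.4 kcal/mol plus 4.8 kcal/mol makes -14.6 kcal/mol, against -13.3 kcal/mol at B3LYP-D3(BJ)/def2-TZVP, 1.3 kcal/mol away, inside the margin; the rule aside, 6.1 kcal/mol separates the value at B3LYP-D3(BJ)/def2-SVP from the value at B3LYP-D3(BJ)/def2-TZVP.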